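What has to be known first is which atoms carry what. In `CO[C@@H:2]([CH:9]=[CH2:3])[CH2:6][C:7](F)=[CH2:1]`, C2 carries a methoxy group and is bonded to C9 of the vinyl group and to the methylene carbon C6. C7 is bonded to C6, carries the fluorine and has a double bond to C1.

What must change? The reaction as drawn is `CO[C@@H:2]([CH:9]=[CH2:3])[CH2:6][C:7](F)=[CH2:1]>>CO/[CH:2]=[CH:9]/[CH2:3][CH2:1][C:7](F)=[CH2:6]`. C3-C1 forms and C2-C6 breaks. C9-C2 rises to a double bond and C6-C7 rises to a double bond, while C3-C9 drops to a single bond and C7-C1 drops to a single bond. The methoxy group stays on C2, now a carbon of the new double bond, and the fluorine stays on C7.

Where, then, is the fork, if every path makes and breaks the same bonds? It lies in the geometry alone. Each path goes by the shape of its transition state, chair or boat, and by the alkene it leaves between C2 and C9, E or Z. That gives four paths: the boat E-alkene path, the chair E-alkene path, the boat Z-alkene path and the chair Z-alkene path. The E-alkene product is `C=C(F)CC/C=C/OC` and the Z-alkene product is `C=C(F)CC/C=C\OC`.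

What might one expect from the structures alone? The forecaster reasoned that a chair would keep the two allyl fragments staggered and would avoid the eclipsing of a boat. The forecaster reasoned that the methoxy group on C2 would want a pseudo-equatorial position in a chair and that this would deliver the E-alkene. The Z-alkene should need a pseudo-axial methoxy group, and that should place the chair Z-alkene path above the chair E-alkene path. The same logic should apply more harshly in the boats, with the boat Z-alkene path above the boat E-alkene path. The forecaster judged that the boat penalty would exceed the axial methoxy penalty and that both boats would stay above both chairs.

Energies are given in electronic energy at ωB97M-V/def2-TZVP//B3LYP-D3(BJ)/def2-SVP in the gas phase and a barrier is counted from the reactant at its lowest located minimum, unless something else is named. Now the four barriers. The blind forecast that the barriers would rise in the order the chair E-alkene path, the chair Z-alkene path, the boat E-alkene path and the boat Z-alkene path holds as far as the calculation tells them apart: in rising order of the barrier in electronic energy above the reactant at its lowest located minimum at ωB97M-V/def2-TZVP//B3LYP-D3(BJ)/def2-SVP in the gas phase: the chair E-alkene path, 38.9 kcal/mol, and the chair Z-alkene path, 39.4 kcal/mol, about the same; the boat E-alkene path, 43.6 kcal/mol; the boat Z-alkene path, 44.8 kcal/mol.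

Can the two chair paths be told apart? The barrier in electronic energy above the reactant at its lowest located minimum at ωB97M-V/def2-TZVP//B3LYP-D3(BJ)/def2-SVP in the gas phase of the chair Z-alkene path and that of the chair E-alkene path lie 0.5 kcal/mol apart, which counts as about the same. The chair E-alkene path and the chair Z-alkene path lie too close to name a winner. How far apart do the two E-alkene paths stand? The barrier in electronic energy above the reactant at its lowest located minimum at ωB97M-V/def2-TZVP//B3LYP-D3(BJ)/def2-SVP in the gas phase of the boat E-alkene path lies 4.7 kcal/mol above that of the chair E-alkene path. The four paths cover a range of 5.9 kcal/mol between the lowest and the highest value of the barrier in electronic energy above the reactant at its lowest located minimum at ωB97M-V/def2-TZVP//B3LYP-D3(BJ)/def2-SVP in the gas phase in the series.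

What do the transition states themselves look like? Before any bond is judged, the charges are IAO charges and the bond orders are of Wiberg's kind, in the IAO basis, at B3LYP-D3(BJ)/def2-SVP. How far have the bonds come on the chair paths? On average the two forming and breaking bonds stand at 46% of their change in bond order at the transition state of the chair E-alkene path, and on average the two forming and breaking bonds stand at 48% of their change in bond order at the transition state of the chair Z-alkene path. And on the boat paths? On average the two forming and breaking bonds stand at 47% of their change in bond order at the transition state of the boat E-alkene path, and on average the two forming and breaking bonds stand at 48% of their change in bond order at the transition state of the boat Z-alkene path. The transition state is central in all four paths.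

Do the two bonds keep pace with each other? In rising order of the synchronicity at the transition state: the boat Z-alkene path, 0.73, and the boat E-alkene path, 0.75, about the same; the chair Z-alkene path, 0.86, and the chair E-alkene path, 0.87, about the same. Which bond stands where on the boat Z-alkene path? C2-C6 is further along than C3-C1 at the transition state of the boat Z-alkene path.

What of the charges on the two atoms of the breaking bond? The chair E-alkene path shows C2 with a charge of 0.10 e at the transition state of the chair E-alkene path and C6 with a charge of -0.33 e. The boat Z-alkene path shows C2 with a charge of 0.09 e at the transition state of the boat Z-alkene path and C6 with a charge of -0.35 e.

Does the chair pair look any different at the level of the geometries? The calculation has a barrier of 32.1 kcal/mol in electronic energy above the reactant at its lowest located minimum at B3LYP-D3(BJ)/def2-SVP in the gas phase on the chair E-alkene path. Beside it stands a barrier of 31.8 kcal/mol in electronic energy above the reactant at its lowest located minimum at B3LYP-D3(BJ)/def2-SVP in the gas phase on the chair Z-alkene path.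

Now the products at the end of each path. In rising order of the reaction energy in electronic energy between the reactant and the product, each at its lowest located minimum at ωB97M-V/def2-TZVP//B3LYP-D3(BJ)/def2-SVP in the gas phase: the boat E-alkene path, -3.5 kcal/mol, and the chair E-alkene path, -3.4 kcal/mol, about the same; the chair Z-alkene path, -2.1 kcal/mol, and the boat Z-alkene path, -1.8 kcal/mol, about the same. Does the reaction energy go along with the barrier here?

Among the four paths, in two of the three pairs that differ in both, the lower barrier in electronic energy above the reactant at its lowest located minimum at ωB97M-V/def2-TZVP//B3LYP-D3(BJ)/def2-SVP in the gas phase goes with the lower reaction energy between the reactant and the product, each at its lowest located minimum, in the other one with the higher: the two do not go one way together; in two further pairs the barrier differs though the reaction energy does not.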